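Let us start with what the drawing gives us. The ring in `[cH:2]1[n:11][n:1][c:10](C2CCC2)[n:6][n:5]1` has six members, four nitrogens and two carbons. One ring carbon, C10, carries a cyclobutyl group, and the other, C2, carries a hydrogen. Beside it we draw `[CH2:7]=[CH:4]C`, where C4 carries a methyl group and C7 is the bare methylene end. Written across the board with its labels, the step is `C1CC([c:10]2[n:1][n:11][cH:2][n:5][n:6]2)C1.C[CH:4]=[CH2:7]>>C[C@@H:4]1[C@:10]2(C3CCC3)[N:1]=[N:11][C@@H:2]([N:5]=[N:6]2)[CH2:7]1`. As drawn, from left to right, this step is a Diels-Alder reaction of an azine with an alkene or allene.

We can read two new bonds off the drawing: C2-C7 forms and C10-C4 forms. C7-C4 drops to a single bond. N5-N6 rises to a double bond, and so does N11-N1. In the drawn product, C7-C4 spans C2 and C10.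

Before any numbers, we ask what the structures alone would suggest. The forecaster pictured the ring as the acceptor and the alkene as the donor, and it reasoned that the open end C7 would lead the attack. It concluded that C2-C7 would change before C10-C4. It argued that pericyclic character would keep both bonds forming through a single transition state. It judged that an unactivated alkene would be a sluggish partner for a monoalkyl ring, and that the stabilization of the complex would have to be lost on the climb. It expected long bonds and a partly distorted ring at the saddle point, and it concluded that the transition state would be central.

Now we turn from the drawing to the calculation, and we need our terms on the board. The level is B3LYP-D3(BJ)/def2-SVP in the gas phase, the energies are given in electronic energy and a barrier is counted from the complex of the two partners, unless something else is named. By bond order is meant the Wiberg bond order in the IAO basis, by charge the IAO charge.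

We keep our eyes on the two new bonds, C2-C7 and C10-C4, and walk from the reactant end. Once 1% of the stretch of the path in which the bonds change lies behind, the electronic energy at B3LYP-D3(BJ)/def2-SVP in the gas phase has come to 5.2 kcal/mol above the complex of the two partners; C2-C7 measures 2.63 Å (bond order 0.06), C10-C4 measures 2.71 Å (0.05).

Where does the transition state lie? The transition state is reached at 52% of the stretch of the path in which the bonds change. The blind forecast that the transition state would be central does not hold: judged by how far the bond changes have come at the transition state, 39% on average (under 40% early, over 60% late), the transition state is early; the per cent of the stretch says where it lies on the way, which is another measure.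

The saddle point needs a height. On the board we write a barrier of 17.7 kcal/mol above the complex of the two partners, in electronic energy at ωB97M-V/def2-TZVP//B3LYP-D3(BJ)/def2-SVP in the gas phase. Beside it we write a barrier of 15.4 kcal/mol above the complex of the two partners, in electronic energy at B3LYP-D3(BJ)/def2-SVP in the gas phase. The blind forecast of 21.0 kcal/mol for the barrier in electronic energy above the complex of the two partners at B3LYP-D3(BJ)/def2-SVP in the gas phase came out 5.6 kcal/mol too high.

Do C2-C7 and C10-C4 change one after the other? The blind forecast that C2-C7 would change before C10-C4 along the path has the numbers leaning for it: they put C2-C7 ahead, though not by enough on every measure for a firm call. Now the shape of the path. The forecast that the path would run in one stage holds: along the path the bonds change in one stage.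

We turn once more to C2-C7 and C10-C4. Once 76% of the stretch of the path in which the bonds change lies behind, the electronic energy at B3LYP-D3(BJ)/def2-SVP in the gas phase has come to 5.8 kcal/mol above the complex of the two partners; C2-C7 measures 1.76 Å (bond order 0.77), C10-C4 measures 2.02 Å (0.62).

From the point at 76% of that stretch the energy has 21.9 kcal/mol yet to fall to the minimum at the product end of the path. The calculation gives a reaction energy of -16.1 kcal/mol between the minima at the two ends of the path, in electronic energy at B3LYP-D3(BJ)/def2-SVP in the gas phase.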